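I ask what the forecaster thought on seeing this drawing: `CC(=O)OC[C:3]1([S@:1](C)=[O:4])CC[CH2:9]1>>CC(=O)OC[C:3]1=[CH:9]CC1.C[S:1][OH:4]`. The forecaster pictured O4 taking H9 from C9 as C3-S1 parted, all in one cycle through those atoms. As drawn, from left to right, this step is a sulfoxide syn elimination.

I read the drawing for myself before going on. C3 sits in a four-membered ring with C9 and two further carbons. C3 also carries S1 and an acetoxymethyl group. S1 carries a methyl group and O4. C9 carries H9. On the right side the ring is still there, now with a double bond between C3 and C9. S1 has left with its methyl group and O4, and O4 now holds the former H9. The list of changes is short. H9-O4 forms. H9-C9 breaks. C3-S1 breaks. C9-C3 rises to a double bond. S1-O4 drops to a single bond. I have my questions now: how long, how high, how far along.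

The forecaster reasoned next about the barrier. It reasoned that the cost should lie mainly in stretching two sigma bonds at once. The forecaster argued that C3 would be a tertiary center for the leaving sulfur. It expected that to weaken C3-S1 and to let that bond stretch easily. That should lower the barrier against a primary or secondary case. The forecaster also expected a price for the new double bond inside the small ring as the ring carbons flatten. It expected a torsional cost as well, from a nearly planar cycle fused to a puckered ring. The forecaster concluded that the ring should outweigh the help from C3. It expected a barrier somewhat above that of a tertiary case with no small ring.

The forecaster then pictured C3-S1 stretched past its bonded value at the saddle point. It expected H9-C9 to be elongated as well, with H9 already partly bonded to O4. The forecaster judged both bonds to be substantially but not fully broken. That would put the transition state in the central region of the path.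

Now I turn to the calculation and take the bonds one at a time. I begin with the bond to sulfur. I find C3-S1 at 1.88 Å at the reactant end of the path. Then comes C3-S1 at 2.44 Å at the transition state. On this bond, the forecast of 2.35 Å for C3-S1 came out 0.09 Å too short, which counts as a hit.

I commit to that and move to the hydrogen on the ring. The optimised structure has H9-C9 at 1.10 Å at the reactant end of the path. Next I find H9-C9 at 1.35 Å at the transition state. The forecast of 1.35 Å for H9-C9 came out exactly right, which counts as a hit.

The oxygen side of the same hydrogen is next. The calculation has H9-O4 at 1.25 Å. The other end of the story is H9-O4 at 0.98 Å at the product end of the path.

How high is the climb, and where does it end? I need a convention for that. Unless something else is named, an energy here is an electronic energy at ωB97M-V/def2-TZVP on geometries from B3LYP-D3(BJ)/def2-SVP in the gas phase and a barrier is counted from the minimum at the reactant end of the path. I settle the end of the path now, with a reaction energy that comes to 15.3 kcal/mol in electronic energy between the minima at the two ends of the path at ωB97M-V/def2-TZVP//B3LYP-D3(BJ)/def2-SVP in the gas phase. Then the climb itself. Level after level on the same structures (the saddle point and the minima on both sides, from B3LYP-D3(BJ)/def2-SVP), the barrier in electronic energy above the minimum at the reactant end of the path in the gas phase reads 24.7 kcal/mol at B3LYP-D3(BJ)/def2-SVP, 35.5 kcal/mol at M06-2X/def2-TZVP, 31.7 kcal/mol at ωB97X-D/6-311+G(d,p), 29.3 kcal/mol at ωB97X-D/def2-SVP and 36.9 kcal/mol at ωB97M-V/def2-TZVP. The blind forecast of 32.0 kcal/mol for the barrier in electronic energy above the minimum at the reactant end of the path at ωB97M-V/def2-TZVP//B3LYP-D3(BJ)/def2-SVP in the gas phase came out 4.9 kcal/mol too low.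

One question remains: how far along is each bond at the top of the climb? By bond order is meant the Wiberg bond order in the IAO basis, by charge the IAO charge, at B3LYP-D3(BJ)/def2-SVP. The computed structure carries an H9-O4 bond order of 0.44 at the transition state, an H9-C9 bond order of 0.45 and a C3-S1 bond order of 0.36. The ring bond between C9 and C3 shows a C9-C3 bond order of 1.32. The bond order of H9-C9 at the transition state, 0.45, is larger than that of C3-S1, 0.36.

I check the charges on the atoms of the cycle. The starting structure has 1.03 e on S1 at the reactant end of the path and -0.88 e on O4. The computed saddle structure has 0.60 e on S1 at the transition state and -0.69 e on O4. For the migrating atom I set 0.13 e on H9 at the reactant end of the path beside 0.24 e on H9 at the transition state.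

Now the progress of each bond, one by one. H9-O4 has made 52% of its change in bond order. H9-C9 has made 54% of its change in bond order. C3-S1 has made 56% of its change in bond order. H9-C9 and H9-O4 are about equally far along at the transition state. On average the three forming and breaking bonds stand at 54% of their change in bond order at the transition state. The structure has a synchronicity of 0.98 at the transition state. The path runs in one stage. The blind forecast that the transition state would be central holds: the transition state is central.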